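`CC(=O)OC[c:1]1[n:2][n:4][n:5](-c2ccccc2)[n:6]1`

An acetoxymethyl group sits on C1 and a phenyl group on N5 in the reaction `CC(=O)OC[c:1]1[n:2][n:4][n:5](-c2ccccc2)[n:6]1>>CC(=O)OC[C:1]#[N+:6][N-:5]c1ccccc1.[N:2]#[N:4]`. The ring has five members: one carbon and four nitrogens. N2 and N6 flank C1 and bear no substituent, and N4 links N2 to N5. Two bonds break, C1-N2 and N5-N4. N2 and N4 leave as dinitrogen, and C1, N6 and N5 remain as a chain that keeps both substituents. As drawn, from left to right, this step is a loss of dinitrogen from a 2,5-disubstituted tetrazole to a nitrile imine.

The forecaster reasoned that both breaking bonds were strong sigma bonds within a delocalized ring. The forecaster expected the gain from the dinitrogen triple bond to arrive only late along the path. The forecaster thought the phenyl group should help somewhat by conjugating with the anionic nitrogen end of the developing dipole. The acetoxymethyl group was thought to offer little help. For the overall energy change, the forecaster expected an uphill fragmentation in electronic energy. The gain from the triple bond should fall short of paying for the lost ring delocalization and the two sigma bonds. Phenyl conjugation in the product dipole should narrow that gap.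

How high, then, is the saddle point? What follows is electronic energy at ωB97M-V/def2-TZVP on geometries from B3LYP-D3(BJ)/def2-SVP in the gas phase wherever nothing else is named, with each barrier counted from the reactant at its lowest located minimum. The step carries a barrier in electronic energy above the reactant at its lowest located minimum at ωB97M-V/def2-TZVP//B3LYP-D3(BJ)/def2-SVP in the gas phase that comes to 46.4 kcal/mol. The blind forecast of 39.0 kcal/mol for the barrier in electronic energy above the reactant at its lowest located minimum at ωB97M-V/def2-TZVP//B3LYP-D3(BJ)/def2-SVP in the gas phase lies 7.4 kcal/mol under the calculated value.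

That figure is one of several for the same saddle point. With zero-point energy included, the climb comes out as a barrier in electronic energy with zero-point energy above the reactant at its lowest located minimum at ωB97M-V/def2-TZVP//B3LYP-D3(BJ)/def2-SVP in the gas phase that comes to 42.6 kcal/mol. The enthalpy of activation is the enthalpy difference between the saddle point and the reactant: the electronic energy difference plus the zero-point, thermal and pressure-volume contributions. Here the calculation has a barrier in enthalpy above the reactant at its lowest located minimum at ωB97M-V/def2-TZVP//B3LYP-D3(BJ)/def2-SVP in the gas phase that comes to 43.4 kcal/mol. Free energy comes next, with a barrier in free energy (harmonic, 1 atm) above the reactant at its lowest located minimum at ωB97M-V/def2-TZVP//B3LYP-D3(BJ)/def2-SVP in the gas phase that comes to 41.4 kcal/mol. The low-mode treatment then yields a barrier in free energy (low modes after Grimme, 1 atm) above the reactant at its lowest located minimum at ωB97M-V/def2-TZVP//B3LYP-D3(BJ)/def2-SVP in the gas phase that comes to 41.9 kcal/mol. The standard state enters last, with a barrier in free energy (harmonic, 1 M) above the reactant at its lowest located minimum at ωB97M-V/def2-TZVP//B3LYP-D3(BJ)/def2-SVP in the gas phase that comes to 41.4 kcal/mol and a barrier in free energy (low modes after Grimme, 1 M) above the reactant at its lowest located minimum at ωB97M-V/def2-TZVP//B3LYP-D3(BJ)/def2-SVP in the gas phase that comes to 41.9 kcal/mol.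

The structures can also stay fixed while the method varies. With the saddle point and the minima on both sides kept as optimised at B3LYP-D3(BJ)/def2-SVP, the barrier in electronic energy above the reactant at its lowest located minimum in the gas phase comes to 38.1 kcal/mol at B3LYP-D3(BJ)/def2-SVP, 45.6 kcal/mol at M06-2X/def2-TZVP, 45.5 kcal/mol at ωB97X-D/6-311+G(d,p), 46.1 kcal/mol at ωB97X-D/def2-TZVP and 46.4 kcal/mol at ωB97M-V/def2-TZVP. Set against B3LYP-D3(BJ)/def2-SVP, M06-2X/def2-TZVP//B3LYP-D3(BJ)/def2-SVP raises the barrier, counted from the reactant at its lowest located minimum, by 7.4 kcal/mol, both in electronic energy in the gas phase. In the same comparison, set against B3LYP-D3(BJ)/def2-SVP, ωB97X-D/6-311+G(d,p)//B3LYP-D3(BJ)/def2-SVP raises the barrier, counted from the reactant at its lowest located minimum, by 7.4 kcal/mol, both in electronic energy in the gas phase. Next, set against B3LYP-D3(BJ)/def2-SVP, ωB97X-D/def2-TZVP//B3LYP-D3(BJ)/def2-SVP raises the barrier, counted from the reactant at its lowest located minimum, by 7.9 kcal/mol, both in electronic energy in the gas phase.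

Where does the step lead? The path ends with a reaction energy of 17.5 kcal/mol in electronic energy between the minima at the two ends of the path at ωB97M-V/def2-TZVP//B3LYP-D3(BJ)/def2-SVP in the gas phase. The geometry's own method gives a reaction energy of 14.7 kcal/mol in electronic energy between the minima at the two ends of the path at B3LYP-D3(BJ)/def2-SVP in the gas phase. The two sides then show a reaction energy of 19.7 kcal/mol in electronic energy between the separate, relaxed molecules of the two sides at ωB97M-V/def2-TZVP//B3LYP-D3(BJ)/def2-SVP in the gas phase. The blind forecast of 9.0 kcal/mol for the reaction energy in electronic energy between the separate, relaxed molecules of the two sides at ωB97M-V/def2-TZVP//B3LYP-D3(BJ)/def2-SVP in the gas phase lies 10.7 kcal/mol under the calculated value.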